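Across this step every bond stays in place, and the drawing at the end repeats the drawing at the start. The source of energies and geometries is a neural network potential, OrbMol v2. Only the orientation of one ring against its neighbour about a single bond is in play. The first case is `c1cc[c:8]([OH:10])[c:4](-[c:3]2[n:2]([CH3:6])c(S(c3ccccc3)(=O)=O)n[cH:1]2)[cH:5]1`, compound P, in which a five-membered ring with two nitrogens, carrying a phenylsulfonyl group on the carbon between them, is joined through C3-C4 to a hydroxyphenyl ring. The second is `c12[cH:16][c:12]([c:11](cc2C(C)(CCC1(C)C)C)[CH3:19])-[c:17]1[cH:15]c2c(c[c:13]1[OH:20])oc(c(C(O)=O)c2)=O`, compound Q, in which C12-C17 links two benzene rings: one fused to a six-membered carbon ring with four methyl groups, the other fused to a six-membered lactone that bears a carboxylic acid. Each shows a biaryl-type turn through the plane. In each drawing one ring carries the hydroxy group and its partner carries the methyl group. That methyl group sits on nitrogen in compound P and on carbon in compound Q, and the partner ring is five-membered in the former and six-membered in the latter. The molecules differ in more than the groups beside the axis.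

Compound P is read first from the atoms flanking its moving bond. Next to the axis of compound P, C8 bears a hydroxy group, C5 bears a hydrogen, N2 bears a methyl group and C1 bears a hydrogen. Two pairings are open to the passing rings, and one of them sets the methyl group on N2 against the hydroxy group on C8. The located path takes the other: in the flat form of compound P N2 lines up with C5, and C1 with C8. The angle between the two ring planes of compound P goes from about 50° in the form it leaves to 0° in the transition structure and to about 50° in the form it reaches. Each edge then holds one contact worth reading. On the edge where N2 of compound P faces C5, the closest contact at the saddle point is H6···H5 at 2.04 Å, and at the saddle point, where C1 of compound P meets C8, H1···O10 is down to 2.17 Å. The bonds and angles around the axis register the passage as well. C3-C4 of compound P reads 1.48 Å in the transition state, against 1.47 Å in the form it leaves and 1.47 Å in the form it reaches, and the angle C1-C3-C4 of compound P goes from 131° in the form it leaves to 130° in the transition state and to 131° in the form it reaches.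

Compound Q offers the same reading. Of the four atoms beside the axis of compound Q, C16 bears a hydrogen, C11 bears a methyl group, C15 bears a hydrogen and C13 bears a hydroxy group. The same choice arises here, with the methyl group on C11 and the hydroxy group on C13 as the pair kept apart. The located path again takes the alternative: at the saddle point C11 of compound Q faces C15 and C16 faces C13. In the form it leaves the twist of one ring against the other of compound Q is about 65°, at the transition state 0°, in the form it reaches about 65°. The two edges carry their own contacts. On the edge where C11 of compound Q faces C15, the closest contact at the transition state is H19···H15 at 1.91 Å, and at the transition state, where C16 of compound Q meets C13, H16···O20 is down to 1.93 Å. The surrounding framework responds in turn. C12-C17 of compound Q goes from 1.49 Å in the form it leaves to 1.51 Å in the transition state and to 1.49 Å in the form it reaches, and in the form it leaves the angle C12-C17-C13 of compound Q is 121°, at the transition state 125°, in the form it reaches 121°.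

The energies complete the account. Barriers start from the starting form, as gas-phase electronic energy. The turn requires a climb of 4.8 kcal/mol to the saddle point for compound P, and the same passage demands a 12.0 kcal/mol barrier for compound Q. A single starting conformer stands behind each barrier. The end minus the start of compound P comes to 0.0 kcal/mol, and the two count as level, and the end minus the start of compound Q comes to 0.0 kcal/mol, and the two count as level. The potential was built to copy ωB97M-V with def2-TZVPD. Both molecules went through the identical treatment, from drawing to saddle point. One transition state was found for each molecule, and others may exist. With those limits stated, the comparison reduces to one difference between the two saddle points. The barrier of compound Q is 7.2 kcal/mol higher than that of compound P.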